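`[CH2:1]=[N+:8]=[N-:7].CC(=O)OC[C:2]1=[CH:9]CCCC1`

Notes to self, starting from the drawing. C2 sits in the six-membered ring and bears the acetoxymethyl arm, with the ester oxygen one methylene away. C9, its partner in the ring double bond, bears one hydrogen and a ring methylene. C1 is the methylene end of the diazo group, bonded to N8, and N7 is the terminal nitrogen.

The reaction as drawn: `[CH2:1]=[N+:8]=[N-:7].CC(=O)OC[C:2]1=[CH:9]CCCC1>>CC(=O)OC[C@@:2]12CCCC[C@@H:9]1[N:7]=[N:8][CH2:1]2`.

The step drawn here, read from left to right, is a 1,3-dipolar cycloaddition of a diazo compound to an alkene.

The new bonds are C1-C2 and N7-C9, and C2-C9 and C1-N8 each drop to a single bond. The product has a new five-membered ring fused to the six-membered ring.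

The forecaster reasoned that the alkene carried no activating group. It reasoned that the ester would be only a weak inductive acceptor. The electronic match with an essentially unpolarized alkene should be poor, and the barrier should sit well above that of a simple terminal alkene. The forecaster expected the extra substitution at C2 and the acetoxymethyl arm to raise it further.

For the energy of the step, the forecaster judged that trading two pi bonds for two new sigma bonds would be strongly downhill. It expected a quaternary carbon at C2 to trim the gain. It also expected ring fusion and the loss of the dipole's conjugative stabilization to trim it.

Now the height of the saddle point. For everything that comes, energies are given in electronic energy at ωB97M-V/def2-TZVP//B3LYP-D3(BJ)/def2-SVP in the gas phase and a barrier is counted from the separated molecules, unless something else is named. The step has a barrier that comes to 20.3 kcal/mol in electronic energy above the separated molecules at ωB97M-V/def2-TZVP//B3LYP-D3(BJ)/def2-SVP in the gas phase.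

The blind forecast of 19.0 kcal/mol for the barrier in electronic energy above the separated molecules at ωB97M-V/def2-TZVP//B3LYP-D3(BJ)/def2-SVP in the gas phase was 1.3 kcal/mol too low, which counts as a hit.

That is only one way of quoting this saddle point. Zero-point energy is the vibrational energy that a molecule keeps even in its lowest state. With that term included, the step has a barrier that comes to 22.1 kcal/mol in electronic energy with zero-point energy above the separated molecules at ωB97M-V/def2-TZVP//B3LYP-D3(BJ)/def2-SVP in the gas phase. Next comes enthalpy, with a barrier that comes to 21.3 kcal/mol in enthalpy above the separated molecules at ωB97M-V/def2-TZVP//B3LYP-D3(BJ)/def2-SVP in the gas phase. The harmonic treatment of free energy gives a barrier that comes to 34.1 kcal/mol in free energy (harmonic, 1 atm) above the separated molecules at ωB97M-V/def2-TZVP//B3LYP-D3(BJ)/def2-SVP in the gas phase. Handling the low modes after Grimme gives a barrier that comes to 34.4 kcal/mol in free energy (low modes after Grimme, 1 atm) above the separated molecules at ωB97M-V/def2-TZVP//B3LYP-D3(BJ)/def2-SVP in the gas phase. Changing the standard state gives a barrier that comes to 32.2 kcal/mol in free energy (harmonic, 1 M) above the separated molecules at ωB97M-V/def2-TZVP//B3LYP-D3(BJ)/def2-SVP in the gas phase. The Grimme version of that standard state has a barrier that comes to 32.5 kcal/mol in free energy (low modes after Grimme, 1 M) above the separated molecules at ωB97M-V/def2-TZVP//B3LYP-D3(BJ)/def2-SVP in the gas phase. At B3LYP-D3(BJ)/def2-SVP in the gas phase, free energy (harmonic, 1 M) in place of electronic energy raises the barrier, counted from the separated molecules, by 11.9 kcal/mol.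

Up to here the count has started from the separated molecules. The other starting point is the complex of the two partners, the minimum at the reactant end of the path. From that zero, the step has a barrier that comes to 24.7 kcal/mol in electronic energy above the complex of the two partners at ωB97M-V/def2-TZVP//B3LYP-D3(BJ)/def2-SVP in the gas phase. Enthalpy from the same zero gives a barrier that comes to 24.2 kcal/mol in enthalpy above the complex of the two partners at ωB97M-V/def2-TZVP//B3LYP-D3(BJ)/def2-SVP in the gas phase. The free-energy version is a barrier that comes to 28.2 kcal/mol in free energy (harmonic, 1 M) above the complex of the two partners at ωB97M-V/def2-TZVP//B3LYP-D3(BJ)/def2-SVP in the gas phase. Counted from the complex of the two partners the barrier in electronic energy at B3LYP-D3(BJ)/def2-SVP in the gas phase is 7.0 kcal/mol higher than counted from the separated molecules. One caution: in a basis of this size each partner borrows the other's basis functions once the two are close, which lowers the complex and the transition state by a few kcal/mol against the separated molecules (basis-set superposition).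

Last, where the step leads. The path ends with a reaction energy that comes to -32.3 kcal/mol in electronic energy between the minima at the two ends of the path at ωB97M-V/def2-TZVP//B3LYP-D3(BJ)/def2-SVP in the gas phase. The geometry method gives a reaction energy that comes to -23.7 kcal/mol in electronic energy between the minima at the two ends of the path at B3LYP-D3(BJ)/def2-SVP in the gas phase. The separated species give a reaction energy that comes to -37.9 kcal/mol in electronic energy between the separate, relaxed molecules of the two sides at ωB97M-V/def2-TZVP//B3LYP-D3(BJ)/def2-SVP in the gas phase.

The blind forecast of -36.0 kcal/mol for the reaction energy in electronic energy between the separate, relaxed molecules of the two sides at ωB97M-V/def2-TZVP//B3LYP-D3(BJ)/def2-SVP in the gas phase was 1.9 kcal/mol too high, which counts as a hit.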